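`C/[C-:7]=C(\O)[N+:4](C)(C)[CH3:1]`

What happens to the shift of a methyl group from nitrogen to carbon when the group on C7 is an amino group and no longer a methyl group?

Start with the structures as drawn. The methyl member is `C/[C-:7]=C(\O)[N+:4](C)(C)[CH3:1]` and the amino member is `C[N+:4](C)(/C(O)=[C-:7]/N)[CH3:1]`. In both, N4 carries a formal positive charge and three methyl groups, one of which is C1. C7 carries a formal negative charge and stands in a double bond to the carbon that also bears N4 and a hydroxyl group. C1-C7 forms and C1-N4 breaks. The products are `C[C:7]([CH3:1])=C(O)[N:4](C)C` and `[CH3:1]/[C:7](N)=C(/O)[N:4](C)C`. The one group that differs stands on C7, an atom that gains a bond.

From these structures, the forecaster reasoned that the reactivity of the carbanion at C7 would govern the barrier. An amino group on C7 should stabilise that carbanion and make it a poorer nucleophile toward the migrating methyl. A methyl group on C7 should raise the energy of the carbanion and make it more reactive. The forecaster expected the methyl member to have the lower barrier. The forecaster estimated a gap between the two barriers from how strongly an amino group would stabilise such a carbanion.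

One convention comes before the energies: unless something else is named, an energy here is an electronic energy at ωB97M-V/def2-TZVP on geometries from B3LYP-D3(BJ)/def2-SVP in the gas phase, and a barrier is counted from the minimum at the reactant end of the path. The blind forecast that the methyl member would have the lower barrier holds: the barrier in electronic energy above the minimum at the reactant end of the path at ωB97M-V/def2-TZVP//B3LYP-D3(BJ)/def2-SVP in the gas phase for the methyl member, 40.4 kcal/mol, is lower than that for the amino member, 42.8 kcal/mol. Now the size of the difference. The blind forecast of 2.5 kcal/mol for the gap by which the methyl member would lie below the other, both barriers taken in electronic energy above the minimum at the reactant end of the path at ωB97M-V/def2-TZVP//B3LYP-D3(BJ)/def2-SVP in the gas phase, came out 0.1 kcal/mol too large, which counts as a hit. Going from the methyl member to the amino member, the barrier in electronic energy above the minimum at the reactant end of the path at ωB97M-V/def2-TZVP//B3LYP-D3(BJ)/def2-SVP in the gas phase of the amino member lies 2.4 kcal/mol above that of the methyl member.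

Now look inside each transition state. For what comes next, the charges are IAO charges and the bond orders are of Wiberg's kind, in the IAO basis, at B3LYP-D3(BJ)/def2-SVP. The transition state is central in both members. The varied group stands on C7. The bond to ask about now is the new one at that carbon. C1-C7 at the transition state of the methyl member, 2.38 Å, is shorter than that bond at the transition state of the amino member, 2.43 Å. Then comes the bond at the nitrogen end: the two members are about the same in the C1-N4 distance and the charge on N4, all at the transition state.

The charge on C7 is the next thing to compare, and the charge on C7 at the transition state of the methyl member, -0.33 e, is more negative than that at the transition state of the amino member, -0.27 e. On the migrating carbon, the methyl member shows -0.29 e on C1 at the transition state of the methyl member, and the amino member shows -0.31 e on C1 at the transition state of the amino member.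

At the product end of the path, the reaction energy in electronic energy between the minima at the two ends of the path at ωB97M-V/def2-TZVP//B3LYP-D3(BJ)/def2-SVP in the gas phase for the amino member, -67.4 kcal/mol, is higher than that for the methyl member, -68.8 kcal/mol.

To see how far the effect hangs on the method, take the energies on the geometry's own footing. The methyl member has a barrier of 33.1 kcal/mol in electronic energy above the minimum at the reactant end of the path at B3LYP-D3(BJ)/def2-SVP in the gas phase for the methyl member. The amino member has a barrier of 35.1 kcal/mol in electronic energy above the minimum at the reactant end of the path at B3LYP-D3(BJ)/def2-SVP in the gas phase for the amino member.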